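Next to the reacting atoms, the ketone `C1CC(C[C:3](=[O:2])[CH2:9][SiH3:8])C1` has a carbonyl carbon, C3, bonded to O2, to a methylene that links it to a cyclobutyl group, and to a second methylene, C9, which carries the silyl group, Si8 with its three hydrogens; the product drawn is the silyl enol ether `C1CC(C[C:3]([O:2][SiH3:8])=[CH2:9])C1`. The step drawn here, read from left to right, is a 1,3-shift of a silyl group from carbon to oxygen. On the product side, Si8-O2 is a new bond, and Si8-C9 is gone. C9-C3 rises to a double bond, and C3-O2 drops to a single bond. In the ketone, O2 is a carbonyl oxygen bonded to C3 alone; in the silyl enol ether, it bridges C3 and Si8. C9 begins as a methylene bonded to both C3 and Si8 and ends as a methylene end bonded to C3 alone. C3 is an alkene carbon on the product side and bears O2.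

Both levels are run on one set of geometries, from B3LYP-D3(BJ)/def2-SVP; the comparison is of electronic energies in the gas phase; reaction energies are differences between the reactant and the product, each at its lowest located minimum. This step's reaction energy reads -5.0 kcal/mol at B3LYP-D3(BJ)/def2-SVP and -7.3 kcal/mol at ωB97M-V/def2-TZVP; that is a shift of -2.3 kcal/mol. Among the 203 steps counted for this class, shifts run from -2.6 kcal/mol to -0.4 kcal/mol in eight cases of ten, with a median of -1.8 kcal/mol; this step, one of those counted, lies inside that span. Given a further step of the class, its reaction energy at B3LYP-D3(BJ)/def2-SVP less 1.8 kcal/mol stands for the one at ωB97M-V/def2-TZVP, allowing 1.4 kcal/mol (how far that span reaches from its median); that margin is on the change of level alone. This step by the rule: -5.0 kcal/mol less 1.8 kcal/mol comes to -6.8 kcal/mol, where ωB97M-V/def2-TZVP gives -7.3 kcal/mol; the difference, 0.5 kcal/mol, is inside the margin.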